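The case under discussion is drawn as `C[Si](C)(C)[C@H:3]1[C:2](=O)[CH:1]=[C:7]1Br>>C[Si](C)(C)/[CH:3]=[C:7](\Br)[CH:1]=[C:2]=O`. The substituents sit directly on the reacting atoms. C3 carries the trimethylsilyl group and one hydrogen, and it is bonded to C2 and to C7. C2 is the carbonyl carbon, with its oxygen doubly bonded and C1 as its other neighbour in the ring. C1 carries one hydrogen and is doubly bonded to C7, and C7 carries the bromine. The reactant `C[Si](C)(C)[C@H]1C(=O)C=C1Br` is a four-membered ring, and the product `C[Si](C)(C)/C=C(\Br)C=C=O` is an open chain.

Four bonds change between the two sides. C2-C3 breaks. C2-C1 rises to a double bond and C7-C3 rises to a double bond, while C1-C7 drops to a single bond. The oxygen stays on C2, and the silyl group and the bromine stay on their carbons. As drawn, from left to right, this step is an electrocyclic ring opening of a cyclobutenone to a vinylketene.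

From the structures alone, a forecaster reasoned that the ketone in the ring would weaken the breaking bond. It expected the ketene taking shape at C2 to accept electrons readily and, mistakenly, C2 to need little change of hybridisation, when in fact C2 goes from a trigonal ketone carbon to a linear ketene carbon. The forecaster expected the silyl group on C3 to rotate outward, and it reasoned that the carbon-silicon bond should mix with the breaking bond and lower the barrier. The forecaster judged that the bromine on C7 would have a mild effect on the barrier. The forecaster concluded that these effects should combine into one estimate of the barrier. The forecaster assumed that the reaction would be roughly thermoneutral, so the transition state should stand midway between the two ends, with C2-C3 stretched and the new double bonds only partly formed. The forecaster pictured a single saddle with no intermediate and no shoulder, and it concluded that the path should run in one stage.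

With those expectations set out, the calculation can be taken along the path. What follows is electronic energy at B3LYP-D3(BJ)/def2-SVP in the gas phase wherever nothing else is named, with each barrier counted from the minimum at the reactant end of the path. Charges are IAO charges and bond orders are Wiberg bond orders in the IAO basis.

The bond to keep in view is C2-C3, the one bond of the four that breaks as drawn. Its length and its bond order are the two quantities followed in this discussion. 2% into the stretch of the path in which the bonds change, the electronic energy at B3LYP-D3(BJ)/def2-SVP in the gas phase stands at 9.3 kcal/mol above the minimum at the reactant end of the path; C2-C3 is 1.65 Å long (bond order 0.86).

The next questions concern the middle of the path. At what point does C2-C3 reach the middle of its change? C2-C3 reaches half of its change at 52% of the stretch of the path in which the bonds change. And where is the saddle point? The transition state lies at 58% of that stretch. What does the breaking bond look like there? 58% into the stretch of the path in which the bonds change, the electronic energy at B3LYP-D3(BJ)/def2-SVP in the gas phase stands at 22.5 kcal/mol above the minimum at the reactant end of the path; C2-C3 is 2.13 Å long (bond order 0.41).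

The height of that saddle point can now be stated. The climb comes out as a 22.5 kcal/mol barrier in electronic energy above the minimum at the reactant end of the path at B3LYP-D3(BJ)/def2-SVP in the gas phase. Beside it stands a 26.3 kcal/mol barrier in electronic energy above the minimum at the reactant end of the path at ωB97M-V/def2-TZVP//B3LYP-D3(BJ)/def2-SVP in the gas phase. For the barrier, the blind forecast of 26.0 kcal/mol for the barrier in electronic energy above the minimum at the reactant end of the path at B3LYP-D3(BJ)/def2-SVP in the gas phase came out 3.5 kcal/mol too high. On the position along the path, the blind forecast that the transition state would be central holds: judged by how far the bond changes have come, the transition state is central.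

Past the saddle point, this discussion stays with the same bond. 97% into the stretch of the path in which the bonds change, the electronic energy at B3LYP-D3(BJ)/def2-SVP in the gas phase stands at 13.2 kcal/mol above the minimum at the reactant end of the path; C2-C3 is 2.49 Å long (bond order 0.10). At 97% of that stretch the path is not yet at its end: the energy there lies 14.7 kcal/mol above the minimum at the product end of the path. The calculation finds a reaction energy in electronic energy between the minima at the two ends of the path at B3LYP-D3(BJ)/def2-SVP in the gas phase that comes to -1.5 kcal/mol. The blind forecast that the path would run in one stage holds: the path runs in one stage.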